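The groups next to the metal come first, read from the ketone and the iridium hydride complex drawn here: `Cc1nn(-c2ccc(Cl)cc2Cl)c2c1[C:6](=[O:2])CC(C)(C)C2.[IrH+:7]1<-2<-3<-4<-5(<-[NH:5](CC[O:3]1)C)<-[c]1(C)[c]5([c-]4([c]2([c]13C)C)C)C>>Cc1nn(-c2ccc(Cl)cc2Cl)c2c1[C@H:6]([OH:2])CC(C)(C)C2.[Ir+:7]1<-2<-3<-4<-5([O:3]CC[N:5]1C)<-[c]1(C)[c]5(C)[c-]4(C)[c]3([c]12C)C`. Arrows mark ligand atoms that lend electrons to the metal, and neighbouring carbons with arrows are held side-on as one unit. In the starting complex Ir7 bears pentamethylcyclopentadienyl and an amino alkoxide. H7 sits on Ir7, N5 carries H5 and a methyl group, and an ethylene bridge joins N5 to O3. OrbMol v2 (a neural network potential) gave both energies and geometries. In the ketone, C6 carries O2 and belongs to a ring fused to a pyrazole, which bears a dichlorophenyl group. What happens here is the reduction of a carbonyl group by an iridium hydride and the amine bound beside it. The whole is neutral, as the charges drawn on the metal and on its ring cancel. This is one step of the cycle, from a complex treated as formed. The two drawn molecules form one complex at the start and at the end. In the drawing C6-H7 and O2-H5 form, and Ir7-H7 and N5-H5 break.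

The forecaster saw the drawing, the kind of step, the method and a note on the starting form, but no number. It judged the hydride H7 strongly donating, because the methylated ring and the amine and alkoxide arms made the metal electron-rich. It took N5-H5 as only modestly acidic, yet still able to hydrogen-bond to O2 and organise a cyclic arrangement that probably defined the starting form. It treated the carbonyl as a weak acceptor, as the electron-rich pyrazole beside C6 donated into it, and it placed the saddle point somewhat later than for a simple aryl ketone. It pictured a concerted, asynchronous step, with hydride transfer leading, the proton passing from N5 to O2 behind it, and Ir7-H7 still largely intact at the saddle point. For the energy it weighed the strong new bonds to carbon and oxygen against the donation given up by the pyrazole and the unsaturated metal amide formed, an amide helped by donation from nitrogen and oxygen. It settled on an uphill reaction.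

A complete answer then turns to the calculation. How far has each hydrogen travelled? At the transition state the hydride lies nearer to carbon than to the metal but still bridges both, and the proton is on the move. At the saddle point C6-H7 is 1.22 Å, after the step 1.10 Å, and the guess for C6-H7 at the saddle, 1.55 Å, ended up 0.33 Å too long. Before the step Ir7-H7 is 1.60 Å, at the transition state 1.85 Å, and the forecast of 1.74 Å for Ir7-H7 at the saddle point proved 0.11 Å too short. N5-H5 is 1.02 Å before the step and 1.20 Å in the transition structure. O2-H5 is 0.98 Å after the step. The saddle-point length of O2-H5 is left out, as the method fixes it less well. O2-C6 moves from 1.22 Å through 1.34 Å at the saddle point to 1.42 Å. Before the step Ir7-N5 is 2.16 Å, at the transition state 2.10 Å, after the step 1.95 Å. Ir7-O3 stands at 2.02 Å in the transition state, against 2.06 Å before the step and 1.97 Å after the step. At the transition state the angle Ir7-H7-C6 comes to 155°, and the angle N5-H5-O2 is 169° in the transition structure.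

OrbMol v2 aims to copy ωB97M-V/def2-TZVPD, and a small network taught at this level on similar steps corrected its electronic energies. The electronic energies include no zero-point energy, and a hydrogen moves in this step. Counting starts at the starting form, with gas-phase electronic energy. The calculation places a saddle point 25.7 kcal/mol above the start. A single conformer and arrangement of the partners was followed, and a lower one may exist. The guess for the barrier, 11.0 kcal/mol, turned out 14.7 kcal/mol too low. Counted from the start, the final form is 10.0 kcal/mol higher. That leaves a return barrier of 15.7 kcal/mol. For the end minus the start the forecast came to 4.0 kcal/mol, 6.0 kcal/mol too low.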